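Notes to self on this one. Begin at the reactant end of the path, where every bond is still as drawn in the two partners. On one side stands the sulfide `C[S:7]C(F)(F)F`: S7 carries two carbon groups, a methyl group and a trifluoromethyl group, and no oxygen. On the other side stands the peracid `COc1ccc([C:3](=[O:6])[O:1][OH:5])cc1`: a benzene ring with a methoxy group para to the ring carbon that bears C3. C3 has a double bond to O6 and a single bond to O1. O1 is singly bonded to O5, and O5 carries H5. So the chain to keep in mind runs C3, O1, O5, H5, with O6 as the carbonyl oxygen on C3.

The full step as drawn: `C[S:7]C(F)(F)F.COc1ccc([C:3](=[O:6])[O:1][OH:5])cc1>>C[S@:7](C(F)(F)F)=[O:5].COc1ccc([C:3]([OH:6])=[O:1])cc1`.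

The step drawn here, read from left to right, is an oxidation of a sulfide or thiophene at sulfur by a peracid.

Now read the two sides against each other, atom by atom. O5 starts on O1 and ends on S7, so S7-O5 forms and O5-O1 breaks. H5 starts on O5 and ends on O6, so H5-O6 forms and O5-H5 breaks. That makes two bonds forming and two breaking, all in the same step. C3 keeps both of its oxygens, but their roles swap: O1-C3 rises to a double bond, and C3-O6 drops to a single bond. O1, the peroxide oxygen bonded to C3 in the peracid, is the carbonyl oxygen of the product acid, and O6 is its hydroxyl oxygen.

The two products are then the sulfoxide `C[S@:7](C(F)(F)F)=[O:5]`, drawn with one defined configuration at S7, and the carboxylic acid `COc1ccc([C:3]([OH:6])=[O:1])cc1`. S7 now carries the methyl group, the trifluoromethyl group and O5. What sits at the reacting atoms, as drawn: the methyl and trifluoromethyl groups on S7, and the para-methoxy-substituted ring on C3. O1 and O5 bear no substituent of their own beyond the atoms of the chain. The ring, the methoxy group, the methyl group and the trifluoromethyl group keep all their drawn bonds from one end of the step to the other.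

Energies are electronic, at B3LYP-D3(BJ)/def2-SVP in the gas phase, counted from the complex of the two partners; how far a bond has come means the share made of its change in Wiberg bond order between the path's two ends. 20.6 kcal/mol up to the saddle point, -35.1 kcal/mol from end to end of the path. The saddle point has S7-O5 at 2.03 Å (bond order 0.52), H5-O6 at 1.54 Å (bond order 0.20), O5-H5 at 1.03 Å (bond order 0.67) and O5-O1 at 1.89 Å (bond order 0.45). On the mean the four forming and breaking bonds have come 33% of their way at the saddle point; the 74 steps of its class computed alike show a median of 26%, eight of ten between 22% and 32%: this step lies at the upper edge of that span, within a point of its end. Cut in two at their median reaction energy, -41.7 kcal/mol, these steps part so: the more downhill half has its saddle points at a median of 24%, the other half at 28%: in this class the bonds have come less far at the saddle points of the more downhill steps; this step is of the less downhill half. Three classes, computed alike and ordered by their median reaction energies, each with that median and, behind it, the median of how far the bonds have come at its saddle points: this step's own class, 74 steps: -41.7 kcal/mol, 26%; 35 steps of the kind a selenoxide syn elimination: -6.7 kcal/mol, 46%; 294 steps of the kind a loss of carbon monoxide from a furan-2,3-dione to an alpha-oxoketene: +19.0 kcal/mol, 68%. On a next step of this step's class allow for 6 points to either side of the class's median: eight of ten or more of its steps lie within that; less far the more downhill that next step is. A basis as small as def2-SVP describes oxidised sulfur poorly. With the geometries unchanged, a better level, ωB97M-V/def2-TZVP, gives this step a reaction energy of -45.4 kcal/mol. At ωB97M-V/def2-TZVP the median reaction energy for this step's class would be about -52 kcal/mol in place of -41.7 kcal/mol.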